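`C[C:8]1=[CH:4][C@H:7](c2ccccc2)[N:5]=[N:1][CH2:6]1>>C[C:8](/[CH:4]=[CH:7]\c1ccccc1)=[CH2:6].[N:5]#[N:1]`

`COC(=O)O[C:8]1=[CH:4][C@H:7](c2ccccc2)[N:5]=[N:1][CH2:6]1>>COC(=O)O[C:8](/[CH:4]=[CH:7]\c1ccccc1)=[CH2:6].[N:5]#[N:1]`

The two reactions shown share their class: either one, taken from left to right as drawn, is a retro-Diels-Alder loss of dinitrogen from a 3,6-dihydropyridazine to a diene.

One group is changed: the methyl member has a methyl group on C8, and the methoxycarbonyloxy member has a methoxycarbonyloxy group there, attached through an oxygen. On the left-hand side of each reaction stands one molecule, a six-membered ring built from C8, C4, C7, N5, N1 and C6, with a phenyl group on C7. On the right-hand side stand two molecules: dinitrogen, made up of N5 and N1, and an open-chain diene whose carbon backbone runs C6, C8, C4, C7 and ends in the phenyl group. In both members C7-N5 and C6-N1 break, and the ring is gone. N1-N5 is drawn double on the left and triple on the right. C7-C4 rises to a double bond, C8-C6 rises to a double bond, and C4-C8 drops to a single bond. On the left-hand side the changed group sits on C8, an atom whose bonds change, and next to C6, which carries the bond to N1. C4 separates the group's carbon from C7, the other carbon that parts from a nitrogen. On the right-hand side the group sits on C8 as an inner carbon of the diene, joined by a double bond to the methylene end C6.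

A difference of 1.0 kcal/mol or less is too close to call; above that, the lower reaction energy is the more negative or less positive one; a reaction energy is, for both members, the difference between the separate, relaxed molecules of the two sides, left-hand side subtracted from right-hand side; in the solvent model no structure is relaxed again: reactants and products stand as optimised in the gas phase; the level B3LYP-D3(BJ)/def2-SVP and electronic energy are common to the four reaction energies.

The methyl member's reaction energy in the gas phase amounts to -30.1 kcal/mol, the methoxycarbonyloxy member's to -32.3 kcal/mol; the difference comes to 2.2 kcal/mol, and the lower value belongs to the methoxycarbonyloxy member.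

In a conductor-like polarizable continuum model of acetonitrile the reaction energy of the methyl member is -26.8 kcal/mol and that of the methoxycarbonyloxy member -30.6 kcal/mol; the methoxycarbonyloxy member's reaction energy is the lower of the two, by 3.8 kcal/mol.

The methoxycarbonyloxy member's reaction energy less the methyl member's equals the energy of an exchange on paper, in which the methoxycarbonyloxy member's reaction runs forwards and the methyl member's backwards.

The methyl member's reaction energy shifts by +3.3 kcal/mol between the gas phase and the conductor-like model of acetonitrile; the methoxycarbonyloxy member's shifts by +1.7 kcal/mol; the difference between the two changes by 1.6 kcal/mol, from -2.2 kcal/mol to -3.8 kcal/mol.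

For 315 pairs from 253 reactions of the class, one reaction energy shifts by 3.2 kcal/mol and a pair's difference by 0.4 kcal/mol (median sizes); in eight pairs out of ten the difference changes by 0.8 kcal/mol at most; 240 pairs can be ranked in the gas phase, and in the conductor-like model of acetonitrile the ranking is unchanged in 221, reversed in 1 and lost, as too close, in 18; that count includes this pair.

For one more pair from the class, the difference in the conductor-like model of acetonitrile can be put equal to the one in the gas phase, a rule that is off by 0.8 kcal/mol or less eight times out of ten; the lower member stays the lower in 221 of 240 pairs that can be ranked; for a single reaction energy the median shift is 3.2 kcal/mol, two times the difference's 0.4 kcal/mol or more; agreement between the two settings is counted; the accuracy of the continuum model is a separate matter.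

This pair: a change of 1.6 kcal/mol in the difference, outside the 0.8 kcal/mol that covers eight pairs in ten; and the methoxycarbonyloxy member keeps the lower reaction energy from the gas phase to the conductor-like model of acetonitrile.

How often such an estimate holds was counted on some computed cases of the class; for further cases it may hold less often.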